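`C[C:8]#[N+:1][N-:9]c1ccccc1.Cl[C:2]#[CH:5]>>C[c:8]1[n:1][n:9](-c2ccccc2)[c:2](Cl)[cH:5]1`

`C[C:8]#[N+:1][N-:9]c1ccccc1.C[C:2]#[CH:5]>>C[c:8]1[n:1][n:9](-c2ccccc2)[c:2](C)[cH:5]1`

The pair shown is made of two reactions of a single class: each time, from left to right as drawn, a 1,3-dipolar cycloaddition of a nitrile imine to an alkyne.

Notes to self. The chloro member and the methyl member start from the same nitrile imine: C8 carries a methyl group and is triple-bonded to N1, which bears the formal plus charge; N1 is joined to N9, which bears the formal minus charge and a phenyl ring. The partner on the left-hand side is in each case a terminal alkyne, with a C5-C2 triple bond and a hydrogen on C5. On the right-hand side stands one neutral molecule with a five-membered ring, running C8, N1, N9, C2, C5 and back to C8. Two bonds are new there, the same in both members: C8-C5 forms and N9-C2 forms, and these close the ring. The triple bonds C8-N1 and C5-C2 are gone; both atom pairs stay joined as ring bonds. The one changed group is the substituent on C2: a chlorine atom in the chloro member, a methyl group in the methyl member. On the left-hand side it stands directly on C2, an alkyne carbon. On the right-hand side it is still on C2, now the ring carbon bonded to N9 and C5, so it stands on an atom of the new bond N9-C2.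

Reaction energies are ranked with their signs, the more negative being the lower, and not ranked at 1.0 kcal/mol or less apart; reactants and products keep the structures optimised at B3LYP-D3(BJ)/def2-SVP, at whichever level their energy is computed; either member's reaction energy is a difference between the separate, relaxed molecules of the two sides: right-hand side less left-hand side; neither the kind of energy nor the medium changes: each number is an electronic reaction energy in the gas phase.

The chloro member has a reaction energy of -110.1 kcal/mol at B3LYP-D3(BJ)/def2-SVP, the methyl member one of -104.6 kcal/mol; the difference comes to 5.5 kcal/mol, and the lower value belongs to the chloro member.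

The reaction energies at B3LYP-D3(BJ)/def2-TZVP are -102.7 kcal/mol (the chloro member) and -97.3 kcal/mol (the methyl member); the difference comes to 5.4 kcal/mol, and the lower value belongs to the chloro member.

The difference, the methyl member's reaction energy less the chloro member's, is what a formal exchange would cost or give: the methyl member's reaction forwards together with the chloro member's backwards.

From B3LYP-D3(BJ)/def2-SVP to B3LYP-D3(BJ)/def2-TZVP, +7.4 kcal/mol is the shift of the chloro member's reaction energy and +7.3 kcal/mol that of the methyl member's; that takes the difference from +5.5 kcal/mol to +5.4 kcal/mol: a change of 0.1 kcal/mol.

In this class, where 190 pairs of 199 reactions are counted, the median shift of a reaction energy is 8.5 kcal/mol in size, the median change of a difference 0.5 kcal/mol; eight in ten differences change by 0.8 kcal/mol or less; a lower member can be named at B3LYP-D3(BJ)/def2-SVP in 136 pairs: at B3LYP-D3(BJ)/def2-TZVP the same member is lower in 128, the other in none, and the call is too close in 8; the pairs counted for the class include this pair.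

If a further pair from the class is to be judged, take the difference as it stands at B3LYP-D3(BJ)/def2-SVP and use that value at B3LYP-D3(BJ)/def2-TZVP: eight pairs out of ten stay within 0.8 kcal/mol; in 128 of the 136 ranked pairs the lower member stays the same; a difference changes by 0.5 kcal/mol in the median, a reaction energy on its own shifts by 8.5 kcal/mol: at least twice as much; whether either level is right in itself, these counts do not say.

Carried over unchanged, this pair's difference would be off by 0.1 kcal/mol, within the 0.8 kcal/mol allowed; and the chloro member keeps the lower reaction energy from B3LYP-D3(BJ)/def2-SVP to B3LYP-D3(BJ)/def2-TZVP.

How often such an estimate holds was counted on some computed cases of the class; for further cases it may hold less often.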